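What do the drawn structures say before any energy is asked for? The azide `N#CC[N:1]=[N+:7]=[N-:4]` carries a methylene group on N1, and that methylene bears a cyano group. N7 is the central nitrogen of the azide with the positive formal charge, and N4 is the terminal nitrogen with the negative one. The alkene `[CH2:2]=[CH:5]OC(C)=O` has an unsubstituted methylene end, C2, and a carbon C5 that holds the oxygen of an acetate ester.

With labels the step is `N#CC[N:1]=[N+:7]=[N-:4].CC(=O)O[CH:5]=[CH2:2]>>CC(=O)O[C@@H:5]1[N:4]=[N:7][N:1](CC#N)[CH2:2]1`. Two bonds form: N1-C2 is a new bond from the substituted nitrogen to the methylene end, and N4-C5 is a new bond from the terminal nitrogen to the carbon with the acetoxy group. C2-C5 and N1-N7 each drop to a single bond. The product `CC(=O)O[C@H:5]1[CH2:2][N:1](CC#N)[N:7]=[N:4]1` holds a ring of three nitrogens and two carbons, and C5 becomes a stereocentre in it. At the saddle point the reacting atoms N1, N7, N4, C5 and C2 form a ring of five atoms.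

A sceptic now asks what a barrier for this step means at all. From which zero is it counted, in which kind of energy, and where do the structures come from? Here is the convention: the level is B3LYP-D3(BJ)/def2-SVP in the gas phase and the energies are given in electronic energy, unless something else is named; a barrier is counted from the separated molecules. The saddle point and the minima on both sides were optimised there, and every other level is a single point on those same structures.

So what has to be known next? How much of the number belongs to the level that produced it? What does going to a second level do to the barrier, and what does a third one do?

The second level comes in as a shift: set against B3LYP-D3(BJ)/def2-SVP, PBE0-D3(BJ)/def2-TZVP//B3LYP-D3(BJ)/def2-SVP raises the barrier, counted from the separated molecules, by 4.2 kcal/mol, both in electronic energy in the gas phase. For the third level the same question has its own reply: set against B3LYP-D3(BJ)/def2-SVP, ωB97X-D/def2-TZVP//B3LYP-D3(BJ)/def2-SVP raises the barrier, counted from the separated molecules, by 9.2 kcal/mol, both in electronic energy in the gas phase.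

Only now are the barriers themselves worth asking for, in the same order of levels. What stands behind the two shifts? The full set is this: keeping the structures of the saddle point and of the minima on both sides as B3LYP-D3(BJ)/def2-SVP gave them, the barrier in electronic energy above the separated molecules in the gas phase is 13.4 kcal/mol at B3LYP-D3(BJ)/def2-SVP, 17.6 kcal/mol at PBE0-D3(BJ)/def2-TZVP and 22.6 kcal/mol at ωB97X-D/def2-TZVP.

One question remains: what does the step release, and does that number also depend on the level named beside it? At the geometry's own level the calculation finds a reaction energy of -30.0 kcal/mol in electronic energy between the separate, relaxed molecules of the two sides at B3LYP-D3(BJ)/def2-SVP in the gas phase. The second level yields a reaction energy of -33.0 kcal/mol in electronic energy between the separate, relaxed molecules of the two sides at PBE0-D3(BJ)/def2-TZVP//B3LYP-D3(BJ)/def2-SVP in the gas phase. From the third level comes a reaction energy of -30.2 kcal/mol in electronic energy between the separate, relaxed molecules of the two sides at ωB97X-D/def2-TZVP//B3LYP-D3(BJ)/def2-SVP in the gas phase.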